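Start with the groups on and next to the reacting atoms, as you find them drawn: `C[N+:5](=[CH2:4])[CH-:1]/[C:10](C)=[C:8](/F)[CH3:6]>>C[N:5]([CH3:4])/[CH:1]=[C:10](/C)[C:8](F)=[CH2:6]`. As drawn, from left to right, this step is a [1,6] shift of hydrogen from a methyl group, cis to the dipole on the far carbon of the vinyl group, to the methylene end of a vinyl azomethine ylide, giving an N-methyl-1-aminodiene. What do you have on the left? The reactant is `[CH2:4]=[N+:5](C)[CH-:1]/[C:10](C)=[C:8](\[CH3:6])F`, a neutral molecule that carries two opposite formal charges. N5 bears the positive charge and C1 bears the negative one, and N5 also carries a methyl group. C10 has a methyl group of its own, and a fluorine atom sits on C8, right next to C6, the carbon that gives up the hydrogen. And on the right? The product is `[CH2:6]=[C:8](F)/[C:10](C)=[CH:1]\[N:5](C)[CH3:4]`, which has no formal charge anywhere, and in which C4 is a methyl group on N5. Which bond is new? That is H6-C4. Which bond is gone? That is H6-C6. What becomes of the chain between those two ends? C6-C8 rises to a double bond, and C10-C1 rises to a double bond. C8-C10 drops to a single bond, and N5-C4 drops to a single bond. A single level serves throughout, B3LYP-D3(BJ)/def2-SVP in the gas phase, for geometries and harmonic frequencies too; the class is one in which one molecule becomes another; the two reaction energies told here are taken between the reactant and the product, each at its lowest located minimum, as the product side's energy less the reactant side's. In electronic energy the reaction energy is -23.6 kcal/mol, with zero-point energy -22.6 kcal/mol: this step's correction comes to +1.0 kcal/mol. Zero-point energy is what vibrations hold even at absolute zero, and the correction is its change from the reactant side to the product side; as many molecules leave as entered, and what changes is how stiff the vibrations are. Over 17,607 computed steps of every class in which one molecule becomes another (up to 26 non-hydrogen atoms), the middle one of the corrections is 0.0 kcal/mol; four in five stay between -0.9 kcal/mol and +1.9 kcal/mol; without a class to go by, the rule by the count of molecules gives the estimate: the electronic reaction energy itself, with a margin of 1.9 kcal/mol. Within the class, over 127 counted steps, the correction has its median at +1.0 kcal/mol; +0.6 kcal/mol to +1.6 kcal/mol holds four of five; this step's own correction lies inside that range. The reaction energy with zero-point energy of a further step of this class is estimated as its electronic reaction energy plus 1.0 kcal/mol, the margin being 0.6 kcal/mol (how far that range reaches from its median: at least four in five of the counted steps stay within that margin); such a margin covers the correction alone and says nothing of how accurate either reaction energy is; this class's margin exceeds half of its median correction (0.6 kcal/mol against 1.0 kcal/mol): four in five counted steps are corrected the same way, by anything from +0.6 kcal/mol to +1.6 kcal/mol, so the class's rule gives the sign rather than the amount. On this step the rule by the count of molecules adds nothing: -23.6 kcal/mol against -22.6 kcal/mol computed, 1.0 kcal/mol apart, inside the count's margin of 1.9 kcal/mol. With the class's median, -23.6 kcal/mol plus 1.0 kcal/mol, the estimate for this step, -22.6 kcal/mol, meets the computed value to the tenth; the nearer estimate is the class's.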